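`N#C[C@H:8]1[C:9](=O)[CH:3]=[C:5]1c1ccccc1F`

The four-membered ring carries a cyano group and one hydrogen on C8 and, next to it on C5, an ortho-fluorophenyl group; C9, the other neighbour of C8, is a carbonyl carbon, and C3, between C9 and C5, bears one hydrogen. The reaction as drawn is `N#C[C@H:8]1[C:9](=O)[CH:3]=[C:5]1c1ccccc1F>>N#C/[CH:8]=[C:5](\c1ccccc1F)[CH:3]=[C:9]=O`. As drawn, from left to right, this step is an electrocyclic ring opening of a cyclobutenone to a vinylketene. C8 is the stereocentre of the reactant, and C3 and C5 share the ring's carbon-carbon double bond. The single bond C9-C8 breaks, and the ring opens to a chain. C3-C5 drops to a single bond, while C5-C8 and C9-C3 each rise to a double bond. In the product, C9 is a ketene carbon, bearing C3 and the oxygen by two double bonds. C5 holds the ortho-fluorophenyl group and C3 by single bonds. C8 now bears the cyano group and one hydrogen at the end of its double bond to C5, drawn with the cyano group and the ortho-fluorophenyl group cis.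

Barriers from the minimum at the reactant end of the path, in electronic energy, in the gas phase, on geometries optimised at B3LYP-D3(BJ)/def2-SVP. This step's barrier is 18.7 kcal/mol at B3LYP-D3(BJ)/def2-SVP and 17.4 kcal/mol at B3LYP-D3(BJ)/def2-TZVP: it moves by -1.3 kcal/mol. In its class 127 steps are computed alike, median move -1.4 kcal/mol; eight of ten moves range from -1.9 kcal/mol to -1.1 kcal/mol: this step lies inside that span. Take the barrier at B3LYP-D3(BJ)/def2-SVP of a next step computed alike and add the median of its class; the barrier at B3LYP-D3(BJ)/def2-TZVP should lie within 0.5 kcal/mol of that: eight of ten or more of the steps counted came within the allowance. Taken as it is, this step's barrier at B3LYP-D3(BJ)/def2-SVP misses the one at B3LYP-D3(BJ)/def2-TZVP by 1.3 kcal/mol; the class's median added gives a sum of 17.3 kcal/mol, 0.1 kcal/mol away: within the allowance. This step is itself among the 127 steps counted.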